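In `C=C[C:2](=O)[CH2:6][C:9](C#N)=[O:8]>>C=C[C:2](=O)[O:8][C:9](C#N)=[CH2:6]` the bond to make is C2-O8 and the bond to break is C2-C6. The steps of its class are taken from two public data sets and computed anew: those in which the same pattern of bonds between the same elements forms, breaks and changes in order.

The reactant, `C=C[C:2](=O)[CH2:6][C:9](=[O:8])C#N`, is an open chain with a carbonyl group on each side of a methylene. Going along it: a vinyl group sits at one end, bonded to C2. C2 is a ketone carbon that carries the vinyl group, its own doubly bonded oxygen, which has no label, and C6. C6 is the methylene carbon, with two hydrogens, and it links C2 to C9. C9 is the second carbonyl carbon: it carries O8 as its doubly bonded oxygen, the cyano group and C6. O8 starts out bonded to C9 alone. Neither drawn molecule has a ring.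

The vinyl group and the unlabelled oxygen stay on C2, the cyano group stays on C9, and both hydrogens stay on C6. What changes is the attachment of the acryloyl unit, meaning the vinyl group plus C2 and its oxygen: it comes off C6 and goes onto O8. C9-C6 rises to a double bond, and C9-O8 drops to a single bond. C2, O8, C9 and C6 are the reacting atoms, and at the saddle point they form a ring of four atoms.

The product, `C=C[C:2](=O)[O:8][C:9](=[CH2:6])C#N`, is an ester: O8 now bridges C2 and C9, and C6 is a methylene end on the carbon that bears the cyano group.

Geometries from B3LYP-D3(BJ)/def2-SVP; on them electronic energies in the gas phase, barriers from the minimum at the reactant end of the path. At B3LYP/def2-SVP this step's barrier is 52.4 kcal/mol, at B3LYP-D3(BJ)/def2-SVP 52.0 kcal/mol: a move by -0.4 kcal/mol. Over 241 steps of the class, computed alike, that change has a median of +0.3 kcal/mol; its middle eight tenths run from -0.4 kcal/mol to +0.7 kcal/mol: this step lies at the lower edge of that span. Between B3LYP/def2-SVP and B3LYP-D3(BJ)/def2-SVP the class's median move is small, +0.3 kcal/mol: on a next step of this class computed alike it is the allowance that counts: 0.7 kcal/mol around the barrier at B3LYP/def2-SVP with the median added, as in eight of ten or more of these steps. This step's own sum, 52.7 kcal/mol, misses its barrier at B3LYP-D3(BJ)/def2-SVP by 0.7 kcal/mol: within the allowance; without the median added the miss is 0.4 kcal/mol; this step is itself among the 241 steps counted.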